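A: Start with the drawing: `c1(O)ccc2c(c1)[C@@H](N(C[C:6]#[CH:5])C)CC2.C1C(CCCC1)[N:1]=[N+:9]=[N-:2]>>C1(CCCCC1)[n:1]1[n:9][n:2][c:6]([cH:5]1)CN([C@H]1CCc2c1cc(O)cc2)C`. On the left stands the substrate. Its amine nitrogen carries a methyl group, a five-membered ring fused to a benzene ring with a hydroxyl group, and a methylene group bound to C6. C6 is triply bonded to C5, and C5 carries a hydrogen.

B: And the partner?

A: The cyclohexyl azide, a chain of three nitrogens. N1 bears the cyclohexyl ring, N9 stands in the centre and N2 is the terminal atom.

B: What must change between the two sides?

A: C5-N1 forms and C6-N2 forms. On the right the product bears a five-membered ring with three nitrogens in it. Read left to right, the step is a cycloaddition of an azide to a terminal alkyne that gives the 1,4-triazole.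

B: What would somebody expect who has only this drawing?

A: The forecaster was shown the drawings, the bonds that change, the method and the questions, but no number. The forecaster judged the alkyne to be unactivated, with only a mild inductive pull from its propargylic carbon. The forecaster reasoned that the simple secondary alkyl group of the azide would give no strong polarisation either. The forecaster concluded that the main cost would be the bending of both partners away from linearity.

B: Did the way the barrier is counted enter that thinking?

A: The forecaster argued that weak contacts between the partners would be partly lost at the transition state. That should push the barrier slightly upward.

B: And the two forming bonds?

A: The forecaster expected their lengths to differ. It reasoned that N2 has the larger orbital coefficient and little in its way, so C6-N2 should be the shorter bond. The forecaster thought the cyclohexyl group would hold N1 back. C5-N1 should then be the longer bond at the transition state.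

B: How high does the barrier lie, then?

A: Both geometries and energies come from OrbMol v2 (a neural network potential). The potential approximates ωB97M-V with def2-TZVPD. A small network trained on related steps at the potential's target DFT level corrected both geometries and energies. Counting starts at the two partners' complex, in gas-phase electronic energy. The computation gives a barrier of 28.5 kcal/mol. The blind forecast of 22.0 kcal/mol for the barrier came out 6.5 kcal/mol too low. Just one starting arrangement and conformer of the partners was followed.

B: What separates product and reactants?

A: The step has an energy change of -66.2 kcal/mol between the minima at either end.

B: What about the bonds at the saddle point?

A: The charges and the Wiberg bond orders come from GFN2-xTB. The two forming bonds show a C5-N1 bond order of 0.25 in the transition state and a C6-N2 bond order of 0.27.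

B: And the bonds that are multiple in the reactants?

A: The alkyne carbons have a C5-C6 bond order of 2.58 at the transition state. The azide chain has an N1-N9 bond order of 1.48 and an N9-N2 bond order of 2.06.

B: What do the new bonds measure in the product?

A: The optimised structure has a C5-N1 separation of 1.35 Å at the path's product end and C6-N2 measuring 1.36 Å at the path's product end.

B: And the lengths at the transition state?

A: The transition state has a C5-N1 distance of 2.15 Å at the transition state. The guess of 2.24 Å for C5-N1 came out 0.09 Å too long. The other new bond comes in with C6-N2 of length 2.13 Å in the transition structure. The guess of 2.08 Å for C6-N2 lay 0.05 Å too short.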